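At the reactant end of the path there are two partners, each with all its drawn bonds in place. The reaction as drawn is `C[C:7](Cl)=[CH2:10].O=[N+]([O-])c1cccc([C:6](=[O:3])[O:2][OH:5])c1>>C[C@:7]1(Cl)[CH2:10][O:5]1.O=[N+]([O-])c1cccc([C:6]([OH:3])=[O:2])c1`.

As drawn, from left to right, this step is an epoxidation of an alkene by a peracid (the Prilezhaev reaction).

The alkene `[CH2:10]=[C:7](C)Cl` has its double bond between C7 and C10. C7 also bears a chlorine and a methyl group, and C10 is a methylene end. The peracid `[O:3]=[C:6]([O:2][OH:5])c1cccc([N+](=O)[O-])c1` ends in a short chain of atoms: C6 bears O3 by a double bond and O2 by a single bond, O2 is joined to O5, and O5 carries H5. C6 hangs on a benzene ring that also carries a nitro group, and the ring keeps all its drawn bonds.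

Reading across the arrow, three bonds form: C10-O5, C7-O5 and H5-O3. Two break: O5-H5 and O5-O2. C10-C7 drops to a single bond, O2-C6 rises to a double bond and C6-O3 drops to a single bond. The product `C[C@:7]1(Cl)[CH2:10][O:5]1` holds a ring of three atoms. The other product `[O:2]=[C:6]([OH:3])c1cccc([N+](=O)[O-])c1` carries the former H5 on O3. What stays open is where the transition state lies and in what order these bonds change.

In the calculation, the path has a single stage. By bond order is meant the Wiberg bond order in the IAO basis, by charge the IAO charge. Unless the sentence names something else, read every energy as electronic energy at B3LYP-D3(BJ)/def2-SVP in the gas phase and every barrier as measured from the complex of the two partners. On the climb, the atom to look at is O5, in its bonds to C10 and O2. Along the computed path, 24% into the stretch of the path in which the bonds change, the electronic energy at B3LYP-D3(BJ)/def2-SVP in the gas phase stands at 20.1 kcal/mol above the complex of the two partners; C10-O5 is 2.07 Å long (bond order 0.25), C7-O5 is 2.34 Å long (0.14), H5-O3 is 1.68 Å long (0.13), O5-H5 is 1.00 Å long (0.73), O5-O2 is 1.73 Å long (0.65).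

Where does the transition state lie? The transition state lies at 35% of the stretch of the path in which the bonds change.

How far have the forming and breaking bonds come there? Early or late is judged here by the bond orders: on average the several forming and breaking bonds have come 27% of their way at the transition state (early under 40%, late over 60%), which makes it early; the place on the way, in per cent of the stretch, is a second measure.

How high is that saddle point? The climb to it comes out as a barrier of 21.4 kcal/mol in electronic energy above the complex of the two partners at B3LYP-D3(BJ)/def2-SVP in the gas phase. Beside it stands a barrier of 29.9 kcal/mol in electronic energy above the complex of the two partners at ωB97M-V/def2-TZVP//B3LYP-D3(BJ)/def2-SVP in the gas phase.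

Do the bonds change together or one after the other? Along the path C7-O5 lags behind C10-O5, and along the path O5-H5 lags behind O5-O2. Along the path H5-O3 and O5-H5 change together.

The bonds to look at now are O5-H5 and H5-O3, with H5 between O5 and O3. 98% into the stretch of the path in which the bonds change, the electronic energy at B3LYP-D3(BJ)/def2-SVP in the gas phase stands at 23.6 kcal/mol below the complex of the two partners; C10-O5 is 1.41 Å long (bond order 0.95), C7-O5 is 1.74 Å long (0.73), H5-O3 is 1.00 Å long (0.70), O5-H5 is 1.62 Å long (0.15), O5-O2 is 2.36 Å long (0.02).

From the point at 98% of that stretch the energy has 31.1 kcal/mol yet to fall to the minimum at the product end of the path. The step has a reaction energy that comes to -54.7 kcal/mol in electronic energy between the minima at the two ends of the path at B3LYP-D3(BJ)/def2-SVP in the gas phase.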